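The reactant `COC(=O)C[c:5]1[n:4][n:1](C)[c:9](=O)[o:3]1` is built on a five-membered ring. O3 links C5 to C9, and N4 links C5 to N1. A methyl group sits on N1, a carbonyl oxygen sits on C9, and C5 bears a methylene group that carries the ester group. The step is drawn as `COC(=O)C[c:5]1[n:4][n:1](C)[c:9](=O)[o:3]1>>COC(=O)C[C:5]#[N+:4][N-:1]C.O=[C:9]=[O:3]`. Two bonds break, C5-O3 and N1-C9, and the ring comes apart into two molecules. In `C[N-:1][N+:4]#[C:5]CC(=O)OC`, C5 and N4 are drawn with a triple bond and N1 carries a negative charge beside its methyl group, while `O=[C:9]=[O:3]` holds C9 and O3. As drawn, from left to right, this step is a loss of carbon dioxide from a 1,3,4-oxadiazol-2(3H)-one to a nitrile imine.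

The forecaster reasoned that conjugation of the N1 lone pair with the carbonyl at C9 would strengthen N1-C9. Stretching C5-O3 was thought to let the lone pair on N4 move in and build the triple bond to C5. On this reasoning C5-O3 should run ahead of N1-C9, and the second bond should catch up as carbon dioxide is released. The loss of the ring's stabilisation and the creation of a high-energy dipole should make the step strongly uphill, so the transition state should lie late and the barrier should be high. The forecaster concluded that the two cleavages would overlap, and that the path would run in a single asynchronous stage.

Energies from here on share one convention: barriers are counted from the minimum at the reactant end of the path; unless something else is named they are given in electronic energy, in the gas phase, at B3LYP-D3(BJ)/def2-SVP. For the ring bonds, the bond orders are of Wiberg's kind, in the IAO basis.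

Where does the transition state lie? The transition state lies at 52% of the stretch of the path in which the bonds change. The bonds to watch at that point are C5-O3 and N1-C9: at 52% of the stretch of the path in which the bonds change the electronic energy at B3LYP-D3(BJ)/def2-SVP in the gas phase is 56.2 kcal/mol above the minimum at the reactant end of the path, with C5-O3 at 2.43 Å (bond order 0.12), N1-C9 at 1.69 Å (0.59). How high is the barrier? The calculation gives a barrier in electronic energy above the minimum at the reactant end of the path at ωB97M-V/def2-TZVP//B3LYP-D3(BJ)/def2-SVP in the gas phase that comes to 62.2 kcal/mol, beside a barrier in electronic energy above the minimum at the reactant end of the path at B3LYP-D3(BJ)/def2-SVP in the gas phase that comes to 56.2 kcal/mol. The blind forecast of 38.0 kcal/mol for the barrier in electronic energy above the minimum at the reactant end of the path at B3LYP-D3(BJ)/def2-SVP in the gas phase was 18.2 kcal/mol too low. The blind forecast that the transition state would be late holds: judged by how far the bond changes have come at the transition state, 69% on average (under 40% early, over 60% late), the transition state is late; the per cent of the stretch says where it lies on the way, which is another measure.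

Do the two ring bonds change together or one after the other? C5-O3 is half changed at 27% of the stretch of the path in which the bonds change, and N1-C9 is half changed at 53% of that stretch. C5-O3 is further along than N1-C9 at the transition state. For the sequence, the blind forecast that C5-O3 would change before N1-C9 along the path holds: along the path N1-C9 lags behind C5-O3. The forecast that the path would run in one stage holds: the path runs in one stage.

On the descent, the bonds to watch remain C5-O3 and N1-C9: at 99% of the stretch of the path in which the bonds change the electronic energy at B3LYP-D3(BJ)/def2-SVP in the gas phase is 48.6 kcal/mol above the minimum at the reactant end of the path, with C5-O3 at 2.95 Å (bond order 0.01), N1-C9 at 2.27 Å (0.12). At 99% of that stretch the path is not yet at its end: the energy there lies 8.4 kcal/mol above the minimum at the product end of the path. The step has a reaction energy in electronic energy between the minima at the two ends of the path at B3LYP-D3(BJ)/def2-SVP in the gas phase that comes to 40.2 kcal/mol.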